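In `c1ccc([C:2]#[N+:5][N-:3][C:9](c2ccoc2)=[O:1])cc1>>c1ccc(-[c:2]2[o:1][c:9](-c3ccoc3)[n:3][n:5]2)cc1`, a phenyl ring sits on C2 and a furan ring, attached through its beta carbon, sits on C9. The step drawn here, read from left to right, is a ring closure of an N-acyl nitrile imine to a 1,3,4-oxadiazole. The reactant contains an open chain of five heavy atoms, running C2, N5, N3, C9, O1. C2 carries the phenyl ring and is joined to N5 by a triple bond as drawn. N5 bears a formal positive charge, and its neighbour N3 bears a formal negative charge. N3 is bonded to the carbonyl carbon C9, which carries the furan ring and the doubly bonded oxygen O1. The two ends of the chain are thus C2, whose only substituent is the phenyl ring, and the terminal atom O1. The one new bond is C2-O1, which forms between these two ends. As the chain closes, C2-N5 goes from the triple bond of the reactant to the double bond of a Kekulé drawing of the product. In that same drawing, C9-O1 drops to a single bond and N3-C9 rises to a double bond. The nitrogen-nitrogen bond remains in place, no hydrogen moves and no atom leaves, and reactant and product are isomers. The product has a new five-membered ring of two carbons, two adjacent nitrogens and one oxygen, carries no formal charges, and keeps the phenyl ring on C2 and the furan ring on C9. On geometries from B3LYP-D3(BJ)/def2-SVP throughout: electronic energies in the gas phase, with barriers from the reactant at its lowest located minimum. This step's barrier is 7.7 kcal/mol at B3LYP/def2-SVP and 6.5 kcal/mol at B3LYP-D3(BJ)/def2-SVP: it moves by -1.2 kcal/mol. For that change the class's median is -1.2 kcal/mol over 44 steps computed alike; eight of ten lie between -1.3 kcal/mol and -0.9 kcal/mol; this step lies inside that span. What to allow for on a next step of this class computed alike: 0.3 kcal/mol around the barrier at B3LYP/def2-SVP with the class's median added, as in eight of ten or more of these steps. On this step itself 7.7 kcal/mol with the median added gives 6.5 kcal/mol, 0.0 kcal/mol from the 6.5 kcal/mol at B3LYP-D3(BJ)/def2-SVP: within that allowance.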